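Which bonds have to be made and broken in `[BH3-:1][NH3+:3].C[C:4](C)=[N:8]CC#N>>[BH2:1][NH2:3].C[CH:4](C)[NH:8]CC#N`? The step drawn here, read from left to right, is a transfer of two hydrogens from an amine borane to an imine. H3-N8 and H1-C4 form; H3-N3 and B1-H1 break.

What does each molecule bring to these bonds? The amine borane has a single bond between B1 and N3, with a formal negative charge on B1 and a formal positive charge on N3. B1 carries three hydrogens, H1 among them, and N3 carries three, H3 among them. The imine has a double bond between C4 and N8; C4 bears two methyl groups and N8 a cyanomethyl group.

What is new on the product side? C4-N8 drops to a single bond. C4 now bears the former H1 and N8 bears the former H3. B1 and N3 keep two hydrogens each, and neither carries a formal charge as drawn.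

Counted from the separated molecules: electronic energies, gas phase, geometries from B3LYP-D3(BJ)/def2-SVP throughout. This step's barrier is 8.9 kcal/mol at M06-2X/def2-TZVP and 11.1 kcal/mol at ωB97M-V/def2-TZVP: it moves by +2.2 kcal/mol. Eight of ten of the 73 steps of its class computed alike show a move between +1.0 kcal/mol and +2.2 kcal/mol, with a median of +1.6 kcal/mol: this step lies at the upper edge of that span. For a next step of this class computed alike, add the class's median to its barrier at M06-2X/def2-TZVP and allow 0.6 kcal/mol either way for the barrier at ωB97M-V/def2-TZVP: it held in eight of ten or more of these steps. Taken as it is, this step's barrier at M06-2X/def2-TZVP misses the one at ωB97M-V/def2-TZVP by 2.2 kcal/mol; the sum with the median, 10.5 kcal/mol, is 0.6 kcal/mol off, within the allowance. This step is not among the 73 steps counted.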